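Start with what sits on the reacting atoms in `CCC(=O)[N-:9][N+:1](C)=[CH2:6].c1coc([C:8]#[CH:5])n1>>CCC(=O)[N:9]1[N:1](C)[CH2:6][CH:5]=[C:8]1c1ncco1`. The step drawn here, read from left to right, is a 1,3-dipolar cycloaddition of an azomethine imine to an alkyne. In the azomethine imine, N9 carries the formal negative charge and a propanoyl group, attached through its carbonyl carbon. Its neighbour N1 carries the formal positive charge and a methyl group, and a double bond joins it to C6, a methylene end with two hydrogens and no other substituent. The alkyne has two different ends. C5 is the terminal carbon and bears one hydrogen. C8 is the internal carbon and bears an oxazole ring, attached at the ring carbon that lies between the ring oxygen and the ring nitrogen. Two bonds form. C6-C5 joins the methylene end to the terminal alkyne carbon, and N9-C8 joins the nitrogen bearing the propanoyl group to the carbon bearing the oxazole. C6-N1 drops to a single bond. C5-C8, a triple bond in the alkyne, is a double bond in the product. New in the product is a neutral five-membered ring containing N9, N1, C6, C5 and C8, in which the alkene carbon C8 bears the oxazole and C5 bears its one hydrogen. Electronic energies in the gas phase, barriers from the separated molecules; both levels on geometries from B3LYP-D3(BJ)/def2-SVP. From M06-2X/def2-TZVP to ωB97M-V/def2-TZVP this step's barrier goes from 10.7 kcal/mol to 10.1 kcal/mol: by -0.6 kcal/mol. The moves of 392 steps computed alike in its class have the median -1.1 kcal/mol; eight of ten are found in the span from -1.6 kcal/mol to -0.5 kcal/mol: this step lies inside that span. The class's median added to the barrier at M06-2X/def2-TZVP estimates the barrier at ωB97M-V/def2-TZVP for a next step computed alike, 0.6 kcal/mol being the allowance: among the steps counted the allowance covered eight of ten or more. Taken as it is, this step's barrier at M06-2X/def2-TZVP misses the one at ωB97M-V/def2-TZVP by 0.6 kcal/mol; adding the median gives 9.6 kcal/mol and leaves 0.5 kcal/mol: within the allowance. This step does not belong to the 392 steps counted.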